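Let us put on the board what the forecaster could see, and what not. It had the two drawn molecules, the product, the list of bonds that change, and the method; it had none of the calculation's numbers. The reaction is `C[CH:9]1C/[C:3]1=N\O.O=[C:6]=[NH:2]>>C[CH:9]1C/[C:3](=N\O)[NH:2][C:6]1=O`. To fix the names, partner A is `C[CH:9]1C/[C:3]1=N\O`, which bears C3 and C9, and partner B is `[NH:2]=[C:6]=O`, which bears N2 and C6. In partner A the carbons C9 and C3 share a three-membered ring; C9 carries the methyl group and C3 carries the oxime group. In the product that ring has become a five-membered one. C9-C3 breaks, C9-C6 forms and N2-C3 forms.

Now the reasoning, from the structures alone. The forecaster reasoned that C3 would turn into the electrophilic end once the ring bond stretched, since the oxime group could take up electron density. It thought C9 would become the nucleophilic end and would attack C6. The forecaster judged that breaking a carbon-carbon single bond would be costly even in a small ring, and that the opening of the ring and the new amide-like ring would help the saddle point only in part. On the geometry, the forecaster argued that C9-C3 should be stretched well beyond its normal length, because C3 would need room to develop positive character. It expected N2-C3 to stand somewhat longer than that, because the nitrogen would close on C3 as the ring bond let go. Weighing one bond expected to be largely broken against new bonds expected to be only partly made, the forecaster concluded that the transition state would be central.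

We turn to the calculation and take the geometry before any energy. At the saddle point the reacting atoms C9, C3, N2 and C6 form a ring of four atoms, and the structure has a single imaginary frequency of 635i cm-1. We start with the ring bond of partner A. The optimised path begins with a C9-C3 distance of 1.46 Å at the reactant end of the path, and at the top we find a C9-C3 distance of 1.83 Å at the transition state. For this bond, the forecast of 2.05 Å for C9-C3 is 0.22 Å longer than the calculated value. Next we look at the nitrogen end, where the saddle point shows an N2-C3 distance of 2.15 Å. The forecast of 2.10 Å for N2-C3 is 0.05 Å shorter than the calculated value and counts as a hit. The remaining new bond comes with a C9-C6 distance of 1.91 Å.

How far has each bond come? A word on the bookkeeping: the bond orders are of Wiberg's kind, in the IAO basis and the charges are IAO charges, at B3LYP-D3(BJ)/def2-SVP. For the ring bond, C9-C3 has made 55% of its change in bond order at the transition state. For the carbon-carbon bond to partner B, C9-C6 has made 46% of its change in bond order, and for the nitrogen end, N2-C3 has made 20% of its change in bond order. Over all of them, on average the three forming and breaking bonds stand at 41% of their change in bond order. As to where the saddle point sits on the path, the blind forecast that the transition state would be central holds: the transition state is central.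

We can also ask how the sequence looks along the whole path. In the calculation the path has a single stage, along the path C9-C3 and C9-C6 change together, and along the path N2-C3 lags behind C9-C3.

That leaves the energies, and we need a convention on the board: what follows is electronic energy at ωB97M-V/def2-TZVP on geometries from B3LYP-D3(BJ)/def2-SVP in the gas phase wherever nothing else is named, with each barrier counted from the complex of the two partners. We look at the far end of the path, where the computed profile has a -51.0 kcal/mol reaction energy in electronic energy between the minima at the two ends of the path at ωB97M-V/def2-TZVP//B3LYP-D3(BJ)/def2-SVP in the gas phase. What does it cost to bring the two partners into the shape of the saddle point? Split into contributions, the 36.8 kcal/mol of electronic energy to distort partner A, the 33.7 kcal/mol of electronic energy to distort partner B and the electronic interaction energy of -12.1 kcal/mol between them add up to the barrier of 58.4 kcal/mol in electronic energy above the separated molecules at B3LYP-D3(BJ)/def2-SVP in the gas phase. Finally the climb itself, for which the calculation gives a barrier in electronic energy above the complex of the two partners at ωB97M-V/def2-TZVP//B3LYP-D3(BJ)/def2-SVP in the gas phase that comes to 69.4 kcal/mol. Against that number, the blind forecast of 37.0 kcal/mol for the barrier in electronic energy above the complex of the two partners at ωB97M-V/def2-TZVP//B3LYP-D3(BJ)/def2-SVP in the gas phase lies 32.4 kcal/mol under the calculated value.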